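The alkene `C[C:9](C(F)F)=[CH2:3]` carries a methyl group and a difluoromethyl group on C9, and its other alkene carbon, C3, is a methylene end. The peracid `O=[N+]([O-])c1cccc([C:10](=[O:4])[O:7][OH:8])c1` has H8 on O8, O8 joined to O7, and O7 joined to C10, which also bears the carbonyl oxygen O4. C10 stands on an aromatic ring, and a nitro group sits meta to it on that ring. The whole step is drawn as `C[C:9](C(F)F)=[CH2:3].O=[N+]([O-])c1cccc([C:10](=[O:4])[O:7][OH:8])c1>>C[C@:9]1(C(F)F)[CH2:3][O:8]1.O=[N+]([O-])c1cccc([C:10]([OH:4])=[O:7])c1`. The step drawn here, read from left to right, is an epoxidation of an alkene by a peracid (the Prilezhaev reaction).

Read from left to right, the drawing demands a good deal of one step. O8 leaves O7 and H8 and takes up both alkene carbons: C3-O8 and C9-O8 form, O8-O7 breaks and O8-H8 breaks. H8 passes to O4, where H8-O4 forms. C3-C9 drops to a single bond. On the acid side, O7-C10 rises to a double bond and C10-O4 drops to a single bond. The first product, `C[C@]1(C(F)F)CO1`, holds a three-membered ring. The second, `O=C(O)c1cccc([N+](=O)[O-])c1`, is a carboxylic acid that keeps the aromatic ring and the nitro group.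

What follows is electronic energy at B3LYP-D3(BJ)/def2-SVP in the gas phase wherever nothing else is named, with each barrier counted from the complex of the two partners. The charges are IAO charges and the bond orders are of Wiberg's kind, in the IAO basis. Attention goes to O8 and H8, the atoms at which C3-O8, C9-O8, O8-O7, O8-H8 and H8-O4 meet. At 1% of the stretch of the path in which the bonds change the electronic energy at B3LYP-D3(BJ)/def2-SVP in the gas phase is 10.7 kcal/mol above the complex of the two partners, with C3-O8 at 2.45 Å (bond order 0.05), C9-O8 at 2.43 Å (0.05), H8-O4 at 1.72 Å (0.10), O8-H8 at 0.99 Å (0.74), O8-O7 at 1.47 Å (0.92).

Where does the transition state lie? The transition state comes at 40% of the stretch of the path in which the bonds change. The calculation gives a barrier in electronic energy above the complex of the two partners at B3LYP-D3(BJ)/def2-SVP in the gas phase that comes to 20.1 kcal/mol. Beside it stands a barrier in electronic energy above the complex of the two partners at ωB97M-V/def2-TZVP//B3LYP-D3(BJ)/def2-SVP in the gas phase that comes to 28.3 kcal/mol. How far have the bonds come at that saddle point? The several forming and breaking bonds have made 27% of their change in bond order at the transition state, on average: by that measure (under 40% early, over 60% late) it is early; where it lies on the way, in per cent of the stretch, is another measure. And how do the two new bonds to O8 compare there? C3-O8 and C9-O8 are about equally far along at the transition state.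

Do the bonds change together or one after the other? Along the path O8-O7 changes before O8-H8, and along the path C3-O8 changes before H8-O4. Along the path H8-O4 and O8-H8 change together. The path runs in one stage.

At which points do O8-O7 and O8-H8 pass the middle of their change? O8-O7 reaches half of its change at 43% of the stretch of the path in which the bonds change, and O8-H8 reaches half of its change at 81% of that stretch.

The next atom to look at is H8, between O8 and O4. At 98% of the stretch of the path in which the bonds change the electronic energy at B3LYP-D3(BJ)/def2-SVP in the gas phase is 28.5 kcal/mol below the complex of the two partners, with C3-O8 at 1.55 Å (bond order 0.89), C9-O8 at 1.62 Å (0.81), H8-O4 at 1.01 Å (0.69), O8-H8 at 1.59 Å (0.16), O8-O7 at 2.29 Å (0.02). In the calculation, the point at 98% of that stretch is not the path's end: its energy stands 26.2 kcal/mol above the minimum at the product end of the path. The step as a whole comes with a reaction energy of -54.7 kcal/mol in electronic energy between the minima at the two ends of the path at B3LYP-D3(BJ)/def2-SVP in the gas phase.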